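In `C1N=NN[CH:3]1[OH:8]>>C1N=NN[C:3]1=[O:8].[H][H]` the bond to make is H8-H3 and the bonds to break are C3-H3 and O8-H8. In this step, as in every member of its class, a hydrogen-hydrogen bond forms, a carbon-hydrogen bond breaks, a hydrogen-oxygen bond breaks and a carbon-oxygen single bond becomes a double bond; the members are steps that start from one molecule, all from two public data sets and recomputed here. Membership goes by the changing bonds and by which of them share an atom, not by what else the molecule bears; the largest member has 9 non-hydrogen atoms. The starting material, `[OH:8][CH:3]1CN=NN1`, is a single five-membered ring of two carbons and three nitrogens, the nitrogens in an unbroken row. Two of those nitrogens share a double bond, and the third carries a hydrogen and is bonded to C3. C3 has four partners: that nitrogen, the ring methylene carbon, the hydrogen H3 and the hydroxyl oxygen O8. Apart from C3, O8 is bonded to H8 alone, so the two hydrogens that have to meet sit on neighbouring atoms, one on carbon and one on oxygen. No second reagent appears on the left: one molecule goes in, and two come out. At the saddle point C3, H3, H8 and O8 form a ring of four atoms. What is new in the product `[O:8]=[C:3]1CN=NN1` is a ring carbonyl: C3 bears no hydrogen now and holds O8 by a double bond, and that oxygen bears no hydrogen. The other product is the hydrogen molecule `[H][H]`, held by the new H8-H3 bond. Barriers from the minimum at the reactant end of the path, in electronic energy, in the gas phase, on geometries optimised at B3LYP-D3(BJ)/def2-SVP. This step's barrier is 78.7 kcal/mol at B3LYP-D3(BJ)/def2-SVP and 82.8 kcal/mol at ωB97M-V/def2-TZVP: it moves by +4.1 kcal/mol. Over 106 steps of the class, computed alike, that change has a median of +2.6 kcal/mol; its middle eight tenths run from +1.9 kcal/mol to +5.4 kcal/mol: this step lies inside that span. Here the allowance outweighs the class's median move, +2.6 kcal/mol; what carries over to a next step computed alike is the barrier at B3LYP-D3(BJ)/def2-SVP plus the class's median, with an allowance of 2.8 kcal/mol, as an estimate of the barrier at ωB97M-V/def2-TZVP: the sum lay that near in eight of ten or more of the steps counted. With nothing added this step's barriers at B3LYP-D3(BJ)/def2-SVP and at ωB97M-V/def2-TZVP lie 4.1 kcal/mol apart; once the median is added the distance is 1.5 kcal/mol (the sum: 81.3 kcal/mol): within the allowance. This step is itself among the 106 steps counted.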